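`N#C/[CH:9]=[CH:4]\[CH:3]=[CH2:7].FC(F)(F)[CH:6]=[O:8]`

C9-C6 and C7-O8 are the two bonds to be made in `N#C/[CH:9]=[CH:4]\[CH:3]=[CH2:7].FC(F)(F)[CH:6]=[O:8]>>N#C[C@H:9]1[CH:4]=[CH:3][CH2:7][O:8][C@H:6]1C(F)(F)F`. The step drawn here, read from left to right, is a hetero-Diels-Alder reaction of a diene with a heterodienophile.

Which atoms does each molecule bring? The diene is an open chain of four carbons, C9, C4, C3 and C7, with the double bonds C9-C4 and C3-C7 joined through the single bond C4-C3. C7 is a methylene end. C9 carries a cyano group and one hydrogen, and the cyano group and C3 stand cis across C9-C4. The heterodienophile is an aldehyde: C6 is double-bonded to O8 and carries one hydrogen and a trifluoromethyl group.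

What becomes of the double bonds? C9-C4 drops to a single bond, C3-C7 drops to a single bond, and C6-O8 drops to a single bond. C4-C3 rises to a double bond. Every one of these four atom pairs stays joined.

Which end of the diene meets which atom of the aldehyde? The cyano-bearing end C9 meets the carbon C6, and the methylene end C7 meets the oxygen O8. At the saddle point the reacting atoms form a ring of six atoms, and the transition state is exo.

What is new in the product? It has a six-membered ring holding one oxygen, closed by C9-C6 and C7-O8, with C4-C3 as its one double bond. C9 now bears the cyano group and C6 the trifluoromethyl group, each with one hydrogen and each drawn as a stereocentre, and C7 bears O8 and two hydrogens.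

Electronic energies in the gas phase, barriers from the separated molecules; both levels on geometries from B3LYP-D3(BJ)/def2-SVP. At B3LYP/def2-SVP this step's barrier is 29.0 kcal/mol, at B3LYP-D3(BJ)/def2-SVP 20.4 kcal/mol: a move by -8.6 kcal/mol. The 638 steps of its class computed alike show -7.2 kcal/mol in the median for that change, eight of ten between -8.9 kcal/mol and -6.0 kcal/mol: this step lies inside that span. The barrier at B3LYP/def2-SVP with the class's median added came within 1.7 kcal/mol of the barrier at B3LYP-D3(BJ)/def2-SVP in eight of ten or more of these steps: allow for as much on a next step of the class. For this step the sum is 21.8 kcal/mol and the barrier at B3LYP-D3(BJ)/def2-SVP 20.4 kcal/mol: 1.4 kcal/mol apart, within the allowance.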